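`CO[C:7]([S:6][CH2:4][CH:2]=[CH2:5])=[CH2:8]`

Bonds to make and break: C8-C5 and S6-C4, in `CO[C:7]([S:6][CH2:4][CH:2]=[CH2:5])=[CH2:8]>>CO[C:7](=[S:6])[CH2:8][CH2:5][CH:2]=[CH2:4]`. As drawn, from left to right, this step is a Claisen-type [3,3]-sigmatropic rearrangement of an allyl vinyl or allyl aryl ether, sulfide or amine. The reactant is a sulfide whose S6 links two carbon units. On one side sits the allyl unit: methylene C4 on S6, then C2, then terminal methylene C5, double-bonded to C2. On the other sits vinyl carbon C7, which carries a methoxy group and has terminal methylene C8 as its double-bond partner. C8-C5 forms between those two methylene ends, and S6-C4 breaks. C7-S6 rises to a double bond, and C4-C2 rises to a double bond. C8-C7 drops to a single bond, and C2-C5 drops to a single bond. The product is a thionoester: C7 bears S6, the methoxy group and a chain through C8, C5 and C2 to terminal C4. At the saddle point the reacting atoms form a ring of six atoms, a boat. As its zero a barrier has the reactant at its lowest located minimum; the structures are the gas-phase ones throughout, and a solvent model is laid on them in single-point calculations; the barriers told here are electronic energies, all at B3LYP-D3(BJ)/def2-SVP. This step's barrier stands at 20.2 kcal/mol in the gas phase and at 20.3 kcal/mol in a conductor-like polarizable continuum model of acetonitrile; that makes a shift of +0.1 kcal/mol. Across the 2,229 steps counted in this class, the shifts centre on a median of -1.2 kcal/mol, with eight of ten inside -2.1 kcal/mol to -0.2 kcal/mol; this step is one of the counted; it lies above that span. As for a further step of this class, the estimate of the barrier in the conductor-like model of acetonitrile is the value in the gas phase less 1.2 kcal/mol, plus or minus 1.0 kcal/mol, the span's greatest distance from the median; the margin tells how well the one medium's barrier can stand in for the other's, nothing on the continuum model's accuracy; more than half of the median shift is margin here (1.0 kcal/mol of 1.2 kcal/mol): the direction carries to a further step, the size much less so. With this step's own numbers the rule reads 20.2 kcal/mol less 1.2 kcal/mol, or 19.0 kcal/mol; in the conductor-like model of acetonitrile the calculation finds 20.3 kcal/mol, and that leaves 1.3 kcal/mol, outside the margin; with nothing taken off the gap would be 0.1 kcal/mol: on this step the rule does worse than leaving the barrier as it is. B3LYP-D3(BJ)/def2-SVP puts this step's gas-phase barrier too low: on the same geometries ωB97M-V/def2-TZVP gives 28.1 kcal/mol.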